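`[c:4]1([O:8]C)cc(c[cH:9][c:5]1-[c:3]1[c:7]([CH2:11][CH2:12]CC)[n:2]c[o:6]1)NC(=O)C(=O)NC(C)(C)C`

A: The part that moves is the bond C3-C5, which joins the five-membered oxazole ring to the benzene ring, and that benzene ring also carries an oxalamide arm ending in a tert-butyl group: `[c:4]1([O:8]C)cc(c[cH:9][c:5]1-[c:3]1[c:7]([CH2:11][CH2:12]CC)[n:2]c[o:6]1)NC(=O)C(=O)NC(C)(C)C`. Coordinates and energies rest on the neural network potential OrbMol v2.

B: Start with what sits around that bond. Next to the axis, O6 is bare, C7 bears a methylene carbon, C9 bears a hydrogen and C4 bears a methoxy group.

A: No bond forms or breaks: this is a rotation around the bond that joins two aromatic rings, through the flat form.

B: And which atoms meet on the way through? Going through the plane brings C7 past C9 and O6 past C4.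

A: A second flat form, C7 beside C4, was left out.

B: A forecast was made from the drawing and the motion alone.

A: The forecaster began with the neighbours of the moving bond and judged that the oxazole held a single real ortho group, the butyl chain on C7, because O6 carried nothing. In the flat form under study, the forecaster saw the C11 methylene pressing against H9 while O6 sat beside C4 and its methoxy oxygen O8. This seemed the easier of the flat arrangements, since the chain met only a hydrogen, and the forecaster reasoned that the outward-splayed angles of the five-membered ring eased that contact further. The main added penalty, in this thinking, was repulsion between the lone pairs of O6 and O8, which were held together with their dipoles badly aligned. Against these costs the forecaster set the full conjugation gained between the electron-rich ring and the oxazole, and judged that the chain could turn C12 out of the plane and add little. The forecast settled on a twisted minimum, a compromise between conjugation and the contacts, with a small climb only slightly above that of an ordinary singly hindered biaryl.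

B: Now the calculation. The potential aims to copy ωB97M-V in def2-TZVPD.

A: How far does the ring turn along the path?

B: The twist about C3-C5 moves from about 70° through 1° in the transition state to about 50°. The torsion angle C7-C3-C5-C4 is -179° at the saddle point.

A: And the forecast for the opening angle?

B: For the twist at the start the guess came to 45°, about 25° too narrow.

A: Does the bond itself stretch on the way?

B: In the first minimum C3-C5 is 1.47 Å, at the transition state 1.47 Å, in the second minimum 1.46 Å.

A: Where are the tightest contacts at the top of the path?

B: At the saddle point, where C7 meets C9, H11···H9 is down to 2.00 Å. On the edge where O6 faces C4, the closest contact at the transition state is O6···O8 at 2.56 Å.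

A: Does the butyl chain stay still during all this?

B: A turn about C11-C7 comes with the motion. The torsion C12-C11-C7-N2 is 101° at the saddle point.

A: What does the passage cost?

B: Numbers mean gas-phase electronic energy, measured from the starting form. The motion takes a climb of 3.9 kcal/mol to the saddle point. The path began from one initial conformer.

A: And the forecast for that climb?

B: For the barrier the guess was 2.2 kcal/mol, 1.7 kcal/mol too low.

A: How do the two ends of the path compare?

B: The end minus the start comes to 0.8 kcal/mol, and the two count as level.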